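`C[C:2]#[C:8]C.Clc1cccc([S:5][OH:3])c1>>C/[CH:2]=[C:8](\C)[S@@:5](c1cccc(Cl)c1)=[O:3]`

`C[C:2]#[C:8]C.Fc1c(F)c(F)c([S:5][OH:3])c(F)c1F>>C/[CH:2]=[C:8](\C)[S@:5](c1c(F)c(F)c(F)c(F)c1F)=[O:3]`

Read from left to right, both reactions drawn here are of one class: each is a syn addition of a sulfenic acid to an alkyne over five centres, giving the vinyl sulfoxide.

One group is changed between the two drawings: the aryl ring on S5. In the 3-chlorophenyl member this ring carries one chlorine atom, meta to the ring carbon bonded to S5. In the pentafluorophenyl member all five remaining ring carbons carry a fluorine atom, including the two carbons next to the one bonded to S5.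

The rest of the drawing is shared. Both members use the same alkyne, a chain of four carbons with the triple bond C2-C8 in the middle and a methyl group on each of C2 and C8. The other molecule is the sulfenic acid: S5 holds the aryl ring and O3, and O3 holds H3.

The five centres are C2, C8, S5, O3 and H3. Two bonds form, C2-H3 and C8-S5, and one breaks, O3-H3. The link between C2 and C8 is drawn triple in the alkyne and double in the product, and the link between S5 and O3 is drawn single in the acid and double in the product.

The aryl ring is bonded directly to S5, an atom that gains a bond. The halogen atoms sit further off on that ring, and none of them stands on a reacting atom.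

The products are vinyl sulfoxides. In each, S5 holds the aryl ring, O3 and C8; C8 also holds a methyl group, and C2 holds a methyl group and the former H3.

Gaps of 1.0 kcal/mol or less are left uncalled; both levels use one set of geometries, optimised at B3LYP-D3(BJ)/def2-SVP; the kind of energy and the medium stay the same throughout: electronic energy, in the gas phase; the two barriers have the same kind of zero: the separated molecules.

At B3LYP-D3(BJ)/def2-SVP the calculation gives 10.0 kcal/mol for the 3-chlorophenyl member and 12.9 kcal/mol for the pentafluorophenyl member: the 3-chlorophenyl member has the lower barrier, by 2.9 kcal/mol.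

At B3LYP-D3(BJ)/def2-TZVP the barrier is 11.1 kcal/mol for the 3-chlorophenyl member and 14.4 kcal/mol for the pentafluorophenyl member; the gap is 3.3 kcal/mol, and the lower barrier is the 3-chlorophenyl member's.

From B3LYP-D3(BJ)/def2-SVP to B3LYP-D3(BJ)/def2-TZVP the 3-chlorophenyl member's barrier moves by +1.1 kcal/mol and the pentafluorophenyl member's by +1.5 kcal/mol; with its sign, as the pentafluorophenyl member's barrier less the 3-chlorophenyl member's, the gap reads +2.9 kcal/mol and then +3.3 kcal/mol: a move of 0.4 kcal/mol.

Across 274 counted pairs of 197 reactions in this class, the median size of a barrier's move is 1.8 kcal/mol, that of a gap's move 0.4 kcal/mol; 0.8 kcal/mol or less is the move of eight gaps in ten; the order that is called at B3LYP-D3(BJ)/def2-SVP, in 119 pairs, stands at B3LYP-D3(BJ)/def2-TZVP in 102, is turned round in none and is too close to call in 17; this pair is among those counted.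

As for a further pair of this class, the gap at B3LYP-D3(BJ)/def2-TZVP is usually found within 0.8 kcal/mol of the gap at B3LYP-D3(BJ)/def2-SVP; the barriers themselves move at least twice as far: 1.8 kcal/mol in the median against 0.4 kcal/mol; these numbers leave aside how near either level comes to the truth.

For this pair the gap's move is 0.4 kcal/mol: within the 0.8 kcal/mol that covers eight cases of ten; and the order stands: the lower barrier is the 3-chlorophenyl member's at B3LYP-D3(BJ)/def2-SVP and at B3LYP-D3(BJ)/def2-TZVP.

How often such an estimate holds was counted on some computed cases of the class; for further cases it may hold less often.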